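The ring in which the bonds change, for `O=[N+]([O-])/[CH:5]=[CH:2]/[CH:7]=[CH2:4].Fc1c(F)c(F)c(C[CH:8]=[O:1])c(F)c1F>>O=[N+]([O-])[C@H:5]1[CH:2]=[CH:7][CH2:4][C@@H:8](Cc2c(F)c(F)c(F)c(F)c2F)[O:1]1`, has six reacting atoms at the saddle point: C4, C7, C2, C5, O1 and C8. Reading the drawing: C4 is the methylene end of the chain, C5 carries the nitro group, and C8 is the aldehyde carbon, with the pentafluorobenzyl group on it. C4-C8 forms and C5-O1 forms, so two new bonds close the ring. C8-O1 drops to a single bond. In the chain, C4-C7 and C2-C5 drop to single bonds, and C7-C2 rises to a double bond. The step drawn here, read from left to right, is a hetero-Diels-Alder reaction of a diene with a heterodienophile.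

The saddle point and the minima on both sides were optimised at B3LYP-D3(BJ)/def2-SVP, and every other level here is a single point on those geometries. How high is the barrier at each level? How far does each number lie from the one at the geometry's own level?

The setting, unless another is named: electronic energy, B3LYP-D3(BJ)/def2-SVP, the gas phase, with a barrier measured from the separated molecules. For this step the calculation arrives at a barrier of 19.0 kcal/mol at B3LYP-D3(BJ)/def2-SVP in the gas phase, in electronic energy, above the separated molecules. Change the basis set on the same geometries and the step comes out with a barrier of 25.4 kcal/mol at B3LYP-D3(BJ)/def2-TZVP//B3LYP-D3(BJ)/def2-SVP in the gas phase, in electronic energy, above the separated molecules. A second functional on that basis set yields a barrier of 22.5 kcal/mol at PBE0-D3(BJ)/def2-TZVP//B3LYP-D3(BJ)/def2-SVP in the gas phase, in electronic energy, above the separated molecules. A third one there has a barrier of 26.4 kcal/mol at M06-2X/def2-TZVP//B3LYP-D3(BJ)/def2-SVP in the gas phase, in electronic energy, above the separated molecules. The remaining level uses the basis set of the geometry and has a barrier of 22.5 kcal/mol at ωB97X-D/def2-SVP//B3LYP-D3(BJ)/def2-SVP in the gas phase, in electronic energy, above the separated molecules.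

Now the whole step, in the same order of levels. The starting point is a reaction energy of -30.0 kcal/mol at B3LYP-D3(BJ)/def2-SVP in the gas phase, in electronic energy, between the separate, relaxed molecules of the two sides. With the basis set changed, the step carries a reaction energy of -20.7 kcal/mol at B3LYP-D3(BJ)/def2-TZVP//B3LYP-D3(BJ)/def2-SVP in the gas phase, in electronic energy, between the separate, relaxed molecules of the two sides. The next two single points carry a reaction energy of -30.1 kcal/mol at PBE0-D3(BJ)/def2-TZVP//B3LYP-D3(BJ)/def2-SVP in the gas phase, in electronic energy, between the separate, relaxed molecules of the two sides and a reaction energy of -29.7 kcal/mol at M06-2X/def2-TZVP//B3LYP-D3(BJ)/def2-SVP in the gas phase, in electronic energy, between the separate, relaxed molecules of the two sides. The remaining level has a reaction energy of -35.7 kcal/mol at ωB97X-D/def2-SVP//B3LYP-D3(BJ)/def2-SVP in the gas phase, in electronic energy, between the separate, relaxed molecules of the two sides.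

Back to the saddle point, and the distance of each level from the geometry's own. Taking the change of basis set to begin with, from B3LYP-D3(BJ)/def2-SVP to B3LYP-D3(BJ)/def2-TZVP//B3LYP-D3(BJ)/def2-SVP the barrier, counted from the separated molecules, rises by 6.4 kcal/mol; both barriers are in electronic energy in the gas phase. Next, from B3LYP-D3(BJ)/def2-SVP to PBE0-D3(BJ)/def2-TZVP//B3LYP-D3(BJ)/def2-SVP the barrier, counted from the separated molecules, rises by 3.5 kcal/mol; both barriers are in electronic energy in the gas phase. For the third single point, from B3LYP-D3(BJ)/def2-SVP to M06-2X/def2-TZVP//B3LYP-D3(BJ)/def2-SVP the barrier, counted from the separated molecules, rises by 7.4 kcal/mol; both barriers are in electronic energy in the gas phase. Finally, from B3LYP-D3(BJ)/def2-SVP to ωB97X-D/def2-SVP//B3LYP-D3(BJ)/def2-SVP the barrier, counted from the separated molecules, rises by 3.5 kcal/mol; both barriers are in electronic energy in the gas phase.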